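You asked what happens when this ring loses dinitrogen, and how high the barrier is on each of the two ways it can open.

Let us begin with the drawing, `CC(=O)[C@@H]1C=CCN=N1`, which has six ring atoms, four carbons and two nitrogens. With labels it is `CC(=O)[C@@H:8]1[CH:4]=[CH:6][CH2:9][N:5]=[N:7]1`. C8 carries the acetyl group and one hydrogen, and it is bonded to N7 on one side and to C4 on the other. C4 is doubly bonded to C6. C6 is joined to C9, a methylene carbon, and C9 is bonded to N5. N5 and N7 are doubly bonded to each other, and that closes the ring. The acetyl group therefore sits directly on a carbon that is attached to nitrogen.

Now the changes. As drawn, C8-N7 breaks and C9-N5 breaks, and N5-N7 becomes the triple bond of `N#N`. C8-C4 rises to a double bond, C6-C9 rises to a double bond, and C4-C6 drops to a single bond. The four carbons remain as a diene with the acetyl group on C8.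

The same bonds change on both routes, and the fork lies in the geometry of the new double bond between C8 and C4. The Z-alkene path is `CC(=O)[C@@H:8]1[CH:4]=[CH:6][CH2:9][N:5]=[N:7]1>>CC(=O)/[CH:8]=[CH:4]\[CH:6]=[CH2:9].[N:5]#[N:7]`. The E-alkene path is `CC(=O)[C@@H:8]1[CH:4]=[CH:6][CH2:9][N:5]=[N:7]1>>CC(=O)/[CH:8]=[CH:4]/[CH:6]=[CH2:9].[N:5]#[N:7]`. The calculation has the acetyl carbonyl group s-cis to the forming C8-C4 double bond at the transition state on each.

From these structures the forecaster reasoned that the acetyl group would end up on the inner edge of the s-cis diene on the Z-alkene path. It expected the same group to end up on the outer edge on the E-alkene path. The forecaster thought that the inner position would push the acetyl group toward the inner hydrogen on C9 at the transition state. The forecaster argued that the group would have to twist out of the developing plane there and lose part of its conjugation with the new double bond. The forecaster assumed that nothing electronic would offset this penalty. The forecaster expected that the E-alkene path would have the lower barrier, and it guessed the size of the gap as well.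

Unless something else is named, an energy here is an electronic energy at ωB97M-V/def2-TZVP on geometries from B3LYP-D3(BJ)/def2-SVP in the gas phase, and a barrier is counted from the reactant at its lowest located minimum. As for the two barriers, the blind forecast that the E-alkene path would have the lower barrier holds: the barrier in electronic energy above the reactant at its lowest located minimum at ωB97M-V/def2-TZVP//B3LYP-D3(BJ)/def2-SVP in the gas phase on the Z-alkene path, 13.4 kcal/mol, is higher than that on the E-alkene path, 10.9 kcal/mol. The blind forecast of 3.5 kcal/mol for the gap by which the E-alkene path would lie below the other, both barriers taken in electronic energy above the reactant at its lowest located minimum at ωB97M-V/def2-TZVP//B3LYP-D3(BJ)/def2-SVP in the gas phase, came out 1.0 kcal/mol too large, which counts as a hit.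

The E-alkene path is favoured over the Z-alkene path, of the paths computed. In the calculation, the barrier in electronic energy above the reactant at its lowest located minimum at ωB97M-V/def2-TZVP//B3LYP-D3(BJ)/def2-SVP in the gas phase of the Z-alkene path lies 2.5 kcal/mol above that of the E-alkene path.

What do the two transition states look like? Charges are IAO charges and bond orders are Wiberg bond orders in the IAO basis, at B3LYP-D3(BJ)/def2-SVP. The transition state is early in both paths. Start with the bonds to nitrogen on the Z-alkene path: C8-N7 has made 48% of its change in bond order at the Z-alkene transition state, and at the Z-alkene transition state, C9-N5 is less advanced than C8-N7. On the E-alkene path, C8-N7 has made 43% of its change in bond order at the E-alkene transition state. The two paths are about the same in the share of its change in bond order that C9-N5 has made, the charge on C8, the charge on C9 and the charge on N7, all at the transition state. N5 is the atom to compare next: the charge on N5 at the E-alkene transition state, -0.04 e, is more negative than that at the Z-alkene transition state, -0.01 e.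

At the product end of each path, the reaction energy in electronic energy between the separate, relaxed molecules of the two sides at ωB97M-V/def2-TZVP//B3LYP-D3(BJ)/def2-SVP in the gas phase on the E-alkene path, -39.8 kcal/mol, is lower than that on the Z-alkene path, -38.0 kcal/mol. A final comparison returns to the barriers: the barrier in electronic energy above the reactant at its lowest located minimum at B3LYP-D3(BJ)/def2-SVP in the gas phase on the E-alkene path, 6.6 kcal/mol, and that on the Z-alkene path, 7.5 kcal/mol, are about the same.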